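`COC(=O)[C:2](C#N)=[N+:9]=[N-:3].CO[C:7]#[CH:1]`

Straight off the drawing: the diazo carbon C2 of `COC(=O)[C:2](C#N)=[N+:9]=[N-:3]` carries a methyl ester group and a cyano group besides its link to N9, and the alkyne `CO[C:7]#[CH:1]` has a methoxy group on C7 and a hydrogen on C1. Written as one step, that is `COC(=O)[C:2](C#N)=[N+:9]=[N-:3].CO[C:7]#[CH:1]>>COC(=O)[C@:2]1(C#N)[N:9]=[N:3][CH:1]=[C:7]1OC`. The step drawn here, read from left to right, is a 1,3-dipolar cycloaddition of a diazo compound to an alkyne.

The diazo unit is the chain C2, N9, N3, with a formal plus charge drawn on N9 and a formal minus charge drawn on N3. So the ends of that chain are C2 and N3, and N9 is the atom in the middle. The alkyne has two ends as well, C7 and C1. The pairing as drawn: C2, the carbon with the ester and cyano groups, meets C7, the carbon with the methoxy group, while the terminal nitrogen N3 meets C1, the carbon with the hydrogen. C2-C7 forms and N3-C1 forms; those are the two new bonds, and no bond breaks outright. C2-N9 drops to a single bond. C7-C1 is a triple bond in the alkyne and a double bond in the product. N9-N3 is drawn double on both sides of the arrow. At the saddle point the reacting atoms form a ring of five atoms, and the ester carbonyl group is s-cis to the reacting C2-N9 double bond.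

The product is a new ring of five atoms, closed by those two new bonds. In it C2 bears the ester group, the cyano group, N9 and C7, with no double bond left at that carbon, C1 bears its hydrogen, and C7 bears its methoxy group.

In this class two molecules meet at the saddle point; level, geometries and harmonic frequencies: B3LYP-D3(BJ)/def2-SVP, gas phase; both barriers count from the separated molecules. Added here is the change in zero-point energy, the energy that a molecule's vibrations keep even at absolute zero. A correction of +0.5 kcal/mol leads from 16.0 kcal/mol in electronic energy to 16.5 kcal/mol with zero-point energy. In the 227 reactions counted for this class the median correction is +0.8 kcal/mol, four in five from +0.5 kcal/mol to +1.2 kcal/mol. What to try on a further reaction of the class: add 0.8 kcal/mol, allow a margin of 0.4 kcal/mol; at least four cases in five stayed inside that. 16.0 kcal/mol plus 0.8 kcal/mol makes 16.8 kcal/mol; computed: 16.5 kcal/mol; the gap, 0.3 kcal/mol, lies inside the margin.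

How often such an estimate holds was counted on some computed cases of the class; for further cases it may hold less often.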